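`O=c1o[cH:4][cH:1][cH:3][c:2]1Cl.c1csc([C:7]#[CH:8])c1`

Both reactions start from the same chlorinated ring, `O=c1o[cH:4][cH:1][cH:3][c:2]1Cl`, with six ring atoms. In this ring C2 carries the chlorine and stands beside the carbonyl carbon, while C4 is bonded to the ring oxygen. The partner in both reactions is a terminal alkyne, with C8 as its end carbon bearing hydrogen and C7 as the carbon bearing a substituent. Two bonds form in the same step, C2-C7 and C4-C8, while C7-C8 drops from a triple to a double bond, C1-C4 and C2-C3 drop to single bonds, and C1-C3 rises to a double bond, as drawn for the 2-thienyl member: `O=c1o[cH:4][cH:1][cH:3][c:2]1Cl.c1csc([C:7]#[CH:8])c1>>O=C1O[C@@H:4]2[CH:1]=[CH:3][C@@:2]1(Cl)[C:7](c1cccs1)=[CH:8]2`.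

One thing differs, the group on C7: 2-thienyl in `c1csc([C:7]#[CH:8])c1` and tert-butyl in `CC(C)(C)[C:7]#[CH:8]`. This group sits directly on an atom that gains a bond, and C8, which gains the other new bond, stands next to it. What does the exchange do to the barrier? What does it do to C2-C7, and what to C4-C8?

For the energies, barriers are counted from the separated molecules; unless something else is named they are given in electronic energy, in the gas phase, at ωB97M-V/def2-TZVP//B3LYP-D3(BJ)/def2-SVP. In the calculation, going from the tert-butyl member to the 2-thienyl member lowers the barrier in electronic energy above the separated molecules at ωB97M-V/def2-TZVP//B3LYP-D3(BJ)/def2-SVP in the gas phase by 3.6 kcal/mol, from 24.4 kcal/mol to 20.8 kcal/mol. Alongside stands the pair from the geometry optimisations, where the barrier in electronic energy above the separated molecules at B3LYP-D3(BJ)/def2-SVP in the gas phase for the tert-butyl member, 17.6 kcal/mol, is higher than that for the 2-thienyl member, 12.2 kcal/mol.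

The transition states come next, and for them charges are IAO charges and bond orders are Wiberg bond orders in the IAO basis, at B3LYP-D3(BJ)/def2-SVP. The group stands on C7. The next bond to ask about is C2-C7. The optimised structures answer that C2-C7 at the transition state of the tert-butyl member, 2.71 Å, is shorter than that bond at the transition state of the 2-thienyl member, 2.83 Å. The other new bond and the atoms of the ring come with the next comparison: the two members are about the same in the C4-C8 distance, the charge on C2, the charge on C4 and the charge on C7, all at the transition state. Within each member, the two new bonds can be set against each other. Here at the transition state of the tert-butyl member, C4-C8 is further along than C2-C7, and at the transition state of the 2-thienyl member, C2-C7 is less advanced than C4-C8.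

The alkyne carbon beside the group remains to be looked at, and there the charge on C8 at the transition state of the tert-butyl member, -0.23 e, is more negative than that at the transition state of the 2-thienyl member, -0.20 e. Along the reaction path, the transition state is early in both members. At the end of the step, the reaction energy in electronic energy between the separate, relaxed molecules of the two sides at ωB97M-V/def2-TZVP//B3LYP-D3(BJ)/def2-SVP in the gas phase for the 2-thienyl member, -36.5 kcal/mol, is lower than that for the tert-butyl member, -35.0 kcal/mol.

Does the C2-C7 distance at the transition state go along with the barrier here?

In this pair the lower barrier in electronic energy above the separated molecules at ωB97M-V/def2-TZVP//B3LYP-D3(BJ)/def2-SVP in the gas phase goes with the longer C2-C7 distance at the transition state.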